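On one partner, `Cl[C:8]#[N+:4][N-:1]c1ccccc1`, a chlorine sits on C8 and a phenyl group sits on N1. Between these two atoms stands N4, so C8, N4 and N1 make a chain of three atoms. C8 is joined to N4 by a triple bond, N4 bears the formal positive charge and N1 the formal negative charge. On the other partner, `CC(=O)N[CH:7]=[CH2:2]`, the nitrogen of an acetyl amide sits on C7, and C7 carries one hydrogen. C2, at the other end of the double bond, is a methylene end.

The step as drawn is `Cl[C:8]#[N+:4][N-:1]c1ccccc1.CC(=O)N[CH:7]=[CH2:2]>>CC(=O)N[C@@H:7]1[N:1](c2ccccc2)[N:4]=[C:8](Cl)[CH2:2]1`. C8 meets C2 and N1 meets C7, so the two bonds that form are C8-C2 and N1-C7. The double bond C2-C7 drops to a single bond, and the triple bond C8-N4 drops to a double bond. The product, `CC(=O)N[C@H:7]1[CH2:2][C:8](Cl)=[N:4][N:1]1c1ccccc1`, holds a five-membered ring. In that product the chlorine stays on C8, the phenyl group on N1 and the amide nitrogen on C7, while C2 is a methylene group of the ring, joined to C7 and C8. The formal charges are gone. The step drawn here, read from left to right, is a 1,3-dipolar cycloaddition of a nitrile imine to an alkene.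

In what comes, the bond orders are of Wiberg's kind, in the IAO basis and the charges are IAO charges. For the energies, the level is B3LYP-D3(BJ)/def2-SVP in the gas phase, the energies are given in electronic energy and a barrier is counted from the complex of the two partners, unless something else is named. To trace the step, watch C8 with C2 and N1 with C7: the point at 2% of the stretch of the path in which the bonds change has an electronic energy at B3LYP-D3(BJ)/def2-SVP in the gas phase of 4.9 kcal/mol above the complex of the two partners, with 2.74 Å for C8-C2 (bond order 0.07), 2.79 Å for N1-C7 (0.04).

Where does the transition state lie? The transition state lies at 22% of the stretch of the path in which the bonds change.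

How far have the two forming bonds come there? At the transition state the two forming bonds stand, on average, at 17% of their change in bond order; under 40% counts as early and over 60% as late, so it is early; the per cent of the stretch measures something else, the place on the way.

How high is the barrier of this step? The calculation finds a barrier that comes to 6.2 kcal/mol in electronic energy above the complex of the two partners at B3LYP-D3(BJ)/def2-SVP in the gas phase. Beside it stands a barrier that comes to 9.4 kcal/mol in electronic energy above the complex of the two partners at ωB97M-V/def2-TZVP//B3LYP-D3(BJ)/def2-SVP in the gas phase.

Do C8-C2 and N1-C7 change together, or one after the other? Along the path C8-C2 changes before N1-C7. In numbers, C8-C2 has made half of its change by 37% of the stretch of the path in which the bonds change, and N1-C7 has made half of its change by 64% of that stretch.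

Now look again at C8-C2 and N1-C7: the point at 75% of the stretch of the path in which the bonds change has an electronic energy at B3LYP-D3(BJ)/def2-SVP in the gas phase of 24.5 kcal/mol below the complex of the two partners, with 1.54 Å for C8-C2 (bond order 0.95), 2.05 Å for N1-C7 (0.58).

Next, from the point at 75% of that stretch the energy has 35.9 kcal/mol yet to fall to the minimum at the product end of the path. The step comes with a -60.4 kcal/mol reaction energy in electronic energy between the minima at the two ends of the path at B3LYP-D3(BJ)/def2-SVP in the gas phase.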